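Start with the groups on the reacting atoms, and read them off this reaction: `O=C(c1cccc([C:6]#[N+:7][S-:3])c1)C(F)(F)F.[CH2:5]=[CH2:1]>>O=C(c1cccc([C:6]2=[N:7][S:3][CH2:1][CH2:5]2)c1)C(F)(F)F`. The step drawn here, read from left to right, is a 1,3-dipolar cycloaddition of a nitrile sulfide to an alkene.

What do you find on the left-hand molecule? It is a benzene ring with two substituents meta to each other. One is a ketone carbonyl, whose carbon also carries a trifluoromethyl group. The other is the nitrile sulfide unit, with its three labelled atoms C6, N7 and S3. C6 is bonded to the benzene ring and joined to N7 by a triple bond. N7 carries a formal positive charge. S3 is bonded to N7 alone and carries a formal negative charge. The ketone carbon is attached to the benzene ring, and neither it nor the trifluoromethyl group carries a reacting label.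

And the partner? It is ethene, with C5 and C1 joined by a double bond. Each of these carbons bears two hydrogens and no substituent.

Which bonds change? Two bonds form: C6-C5 joins the nitrile carbon to one ethene carbon, and S3-C1 joins the sulfur to the other. The C5-C1 bond drops to a single bond, and the C6-N7 triple bond becomes a double bond.

What is new in the product? You now have a five-membered ring containing C6, N7, S3, C1 and C5. C6 bears the benzene ring, and S3 is bonded to N7 and C1. C1 and C5 are now methylene groups, and the drawing has lost both formal charges.

Geometries from B3LYP-D3(BJ)/def2-SVP; on them electronic energies in the gas phase, barriers from the separated molecules. This step's barrier reads 8.1 kcal/mol at M06-2X/def2-TZVP and 6.9 kcal/mol at ωB97M-V/def2-TZVP, a move by -1.2 kcal/mol. The class's own record, 453 steps computed alike: a median move of -1.4 kcal/mol, eight of ten from -2.0 kcal/mol to -0.9 kcal/mol: this step lies inside that span. The barrier at M06-2X/def2-TZVP with the class's median added came within 0.6 kcal/mol of the barrier at ωB97M-V/def2-TZVP in eight of ten or more of these steps: allow for as much on a next step of the class. This step's own sum, 6.7 kcal/mol, misses its barrier at ωB97M-V/def2-TZVP by 0.2 kcal/mol: within the allowance.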